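How high is the barrier when these two molecules join, and how much does that number depend on the level of theory?

Let us begin with the structures. In `CO[CH:9]=[C:3]=O`, C9 carries a methoxy group and a hydrogen and is double-bonded to C3, which carries an oxygen. In `CC[C:8](C)=[C:5]=O`, C8 carries a methyl group and an ethyl group and is double-bonded to C5, which also carries an oxygen. The step as drawn is `CO[CH:9]=[C:3]=O.CC[C:8](C)=[C:5]=O>>CC[C@@:8]1(C)[C:3](=O)[C@H:9](OC)[C:5]1=O`. As drawn, from left to right, this step is a [2+2] cycloaddition of two ketenes to a cyclobutane-1,3-dione. Reading the two sides, C9-C5 forms and C3-C8 forms. C9-C3 drops to a single bond, and C8-C5 drops to a single bond. The product has a four-membered ring of C8, C3, C9 and C5, with an oxygen double-bonded to each of C3 and C5.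

The saddle point and the minima on both sides were optimised at B3LYP-D3(BJ)/def2-SVP in the gas phase. Every other level here is a single point on those geometries. Two questions are open. How high is the saddle point at the geometry's own level? And what does each other level give for it?

What follows is electronic energy at B3LYP-D3(BJ)/def2-SVP in the gas phase wherever nothing else is named, with each barrier counted from the separated molecules. On these structures the calculation finds a 12.7 kcal/mol barrier in electronic energy above the separated molecules at B3LYP-D3(BJ)/def2-SVP in the gas phase. Keeping the name of the functional and changing the basis set gives a 12.0 kcal/mol barrier in electronic energy above the separated molecules at B3LYP-D3(BJ)/6-31G(d)//B3LYP-D3(BJ)/def2-SVP in the gas phase. The next level brings a 10.4 kcal/mol barrier in electronic energy above the separated molecules at PBE0-D3(BJ)/def2-SVP//B3LYP-D3(BJ)/def2-SVP in the gas phase. The remaining three levels share one functional name and differ in basis set. The first of them gives a 15.6 kcal/mol barrier in electronic energy above the separated molecules at ωB97X-D/def2-SVP//B3LYP-D3(BJ)/def2-SVP in the gas phase. The second gives a 16.9 kcal/mol barrier in electronic energy above the separated molecules at ωB97X-D/6-311+G(d,p)//B3LYP-D3(BJ)/def2-SVP in the gas phase. The third gives an 18.3 kcal/mol barrier in electronic energy above the separated molecules at ωB97X-D/def2-TZVP//B3LYP-D3(BJ)/def2-SVP in the gas phase.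

What about the product side? Taking the levels in the same order, the step starts with a -36.6 kcal/mol reaction energy in electronic energy between the separate, relaxed molecules of the two sides at B3LYP-D3(BJ)/def2-SVP in the gas phase. Next comes a -37.6 kcal/mol reaction energy in electronic energy between the separate, relaxed molecules of the two sides at B3LYP-D3(BJ)/6-31G(d)//B3LYP-D3(BJ)/def2-SVP in the gas phase. Then the calculation has a -44.3 kcal/mol reaction energy in electronic energy between the separate, relaxed molecules of the two sides at PBE0-D3(BJ)/def2-SVP//B3LYP-D3(BJ)/def2-SVP in the gas phase. The remaining three entries are a -42.9 kcal/mol reaction energy in electronic energy between the separate, relaxed molecules of the two sides at ωB97X-D/def2-SVP//B3LYP-D3(BJ)/def2-SVP in the gas phase, then a -39.1 kcal/mol reaction energy in electronic energy between the separate, relaxed molecules of the two sides at ωB97X-D/6-311+G(d,p)//B3LYP-D3(BJ)/def2-SVP in the gas phase. The final entry is a -36.6 kcal/mol reaction energy in electronic energy between the separate, relaxed molecules of the two sides at ωB97X-D/def2-TZVP//B3LYP-D3(BJ)/def2-SVP in the gas phase.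

Now return to the barrier: how far does each level stand from the geometry's own? Again in order, set against B3LYP-D3(BJ)/def2-SVP, B3LYP-D3(BJ)/6-31G(d)//B3LYP-D3(BJ)/def2-SVP moves the barrier, counted from the separated molecules, by 0.7 kcal/mol, which counts as about the same, both in electronic energy in the gas phase. For the next level, set against B3LYP-D3(BJ)/def2-SVP, PBE0-D3(BJ)/def2-SVP//B3LYP-D3(BJ)/def2-SVP lowers the barrier, counted from the separated molecules, by 2.3 kcal/mol, both in electronic energy in the gas phase. Among the remaining three, set against B3LYP-D3(BJ)/def2-SVP, ωB97X-D/def2-SVP//B3LYP-D3(BJ)/def2-SVP raises the barrier, counted from the separated molecules, by 2.9 kcal/mol, both in electronic energy in the gas phase. With the next basis set, set against B3LYP-D3(BJ)/def2-SVP, ωB97X-D/6-311+G(d,p)//B3LYP-D3(BJ)/def2-SVP raises the barrier, counted from the separated molecules, by 4.2 kcal/mol, both in electronic energy in the gas phase. And for the final level, set against B3LYP-D3(BJ)/def2-SVP, ωB97X-D/def2-TZVP//B3LYP-D3(BJ)/def2-SVP raises the barrier, counted from the separated molecules, by 5.6 kcal/mol, both in electronic energy in the gas phase.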